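In `[BH3-:5][NH3+:8].c1coc([CH:1]=[O:3])n1>>[BH2:5][NH2:8].c1coc([CH2:1][OH:3])n1`, the aldehyde carbon C1 carries one hydrogen, the double-bonded oxygen O3 and the ring carbon that stands between the oxygen and the nitrogen of a five-membered oxazole ring. The step drawn here, read from left to right, is a transfer of two hydrogens from an amine borane to a carbonyl group. In ammonia borane, B5 and N8 are bonded to each other; B5 holds three hydrogens and a formal negative charge, N8 three hydrogens and a formal positive charge. H5 passes from B5 to C1: the B5-H5 bond breaks and the H5-C1 bond forms. H8 passes from N8 to O3: the H8-N8 bond breaks and the H8-O3 bond forms. Aminoborane remains, with two hydrogens each on B5 and N8 and neither atom formally charged. The C1-O3 bond drops to a single bond, and C1 ends as the carbon of a hydroxymethyl group on the ring. The structures are the gas-phase ones throughout, and a solvent model is laid on them in single-point calculations; one level serves throughout, B3LYP-D3(BJ)/def2-SVP, and the energies are electronic; every barrier is taken from the separated molecules. For this step a barrier of 9.2 kcal/mol in a conductor-like polarizable continuum model of acetonitrile stands beside one of 10.3 kcal/mol in the SMD (solvation model based on density) continuum model of acetonitrile; that makes a shift of +1.1 kcal/mol. Taking the 292 counted steps of the class together, this change of model moves the barrier by +1.4 kcal/mol in the median; +1.1 kcal/mol to +1.6 kcal/mol covers eight of ten steps; this step, itself counted, lies at the lower edge of that span. As for a further step of this class, add 1.4 kcal/mol to its barrier in the conductor-like model of acetonitrile to estimate the one in the SMD model of acetonitrile; the margin on that is 0.3 kcal/mol, the farthest that the span runs from its median; what the margin covers is the shift's spread among the counted steps, not a model's error. For the step at hand, 9.2 kcal/mol plus 1.4 kcal/mol gives 10.6 kcal/mol; the barrier computed in the SMD model of acetonitrile is 10.3 kcal/mol, and that leaves 0.3 kcal/mol, inside the margin; without the 1.4 kcal/mol of the rule the gap is 1.1 kcal/mol.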